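`CO[C:9]1=[CH:4]C[CH:6]=[CH:3]1.N#C[C:5]#[CH:8]`

A methoxy group sits on C9, next to the reacting atom C4, and a cyano group sits on the reacting atom C5, in the step `CO[C:9]1=[CH:4]C[CH:6]=[CH:3]1.N#C[C:5]#[CH:8]>>CO[C:9]1=[CH:3][C@H:6]2C[C@@H:4]1[CH:8]=[C:5]2C#N`. As drawn, from left to right, this step is a Diels-Alder reaction with an alkyne as the dienophile. The left-hand side holds two molecules. One is a cyclopentadiene ring carrying the methoxy group, with double bonds between C9 and C4 and between C3 and C6, a single bond between C9 and C3, and a methylene group linking C4 and C6. C4 and C6 are the ends of the diene, and each bears one hydrogen. The other molecule is the alkyne, whose triple bond joins C8, which bears one hydrogen, to C5. The right-hand side holds one bicyclic molecule. C4, C9, C3, C6, C5 and C8 make up its six-membered ring, and the methylene group bridges C4 and C6. C4-C8 forms as a new bond. C6-C5 forms as a new bond. C4-C9 drops to a single bond. C3-C6 drops to a single bond. C9-C3 rises to a double bond. Between C8 and C5 the product has a double bond where the alkyne has a triple bond. C4 and C6 are both drawn as stereocentres. Both levels are run on one set of geometries, from B3LYP-D3(BJ)/def2-SVP; all energies are electronic energies in the gas phase; reaction energies are differences between the separate, relaxed molecules of the two sides. At B3LYP-D3(BJ)/def2-SVP this step's reaction energy is -39.8 kcal/mol; at B3LYP-D3(BJ)/def2-TZVP it is -33.5 kcal/mol; that is a shift of +6.3 kcal/mol. In this class, with 121 steps counted, the median shift is +5.7 kcal/mol and eight of ten fall between +4.9 kcal/mol and +8.3 kcal/mol; this step, one of those counted, lies inside that span. For a further step in this class, add 5.7 kcal/mol to its reaction energy at B3LYP-D3(BJ)/def2-SVP to estimate the one at B3LYP-D3(BJ)/def2-TZVP; the margin is 2.6 kcal/mol, that span's farthest reach from its median; that margin is on the change of level alone. Worked on this step, -39.8 kcal/mol plus 5.7 kcal/mol makes -34.1 kcal/mol; the calculation at B3LYP-D3(BJ)/def2-TZVP has -33.5 kcal/mol, 0.6 kcal/mol away, inside the margin.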